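In `C/[N:3]=[N+:7](\C)[N-:5]C(=O)C(F)(F)F.C1C[CH:9]=[CH:6]O1>>C[N:3]1[N:7](C)[N:5](C(=O)C(F)(F)F)[C@@H:6]2OCC[C@H:9]12` two bonds have to be made, N3-C9 and N5-C6, and none is broken outright; N3-N7 drops to a single bond and C9-C6 drops to a single bond. The three-nitrogen partner `C/[N:3]=[N+:7](\C)[N-:5]C(=O)C(F)(F)F` is a chain of N3, N7 and N5. N3 bears a methyl group and is joined by a double bond to N7, which bears another methyl group and the formal positive charge. N5 is joined to N7 by a single bond, carries the formal negative charge and bears the trifluoroacetyl group through its carbonyl carbon. The two ends of the chain, N3 and N5, are the atoms that take up new partners, and N7 in the middle gains none. The other partner `[CH:9]1=[CH:6]OCC1` is a five-membered ring of four carbons and one oxygen, with its one double bond between C9 and C6. C6 is bonded to the ring oxygen, and C9 is bonded to a ring methylene group. The labels fix the orientation: the methylated end N3 joins C9, and the acylated end N5 joins C6, the carbon attached to the ring oxygen. In the product `C[N:3]1[C@H:9]2CCO[C@H:6]2[N:5](C(=O)C(F)(F)F)[N:7]1C`, N3, N7, N5, C6 and C9 make up a five-membered ring of three nitrogens and two carbons, and this ring shares C9-C6 with the oxygen ring. Each of the three nitrogens now has three single bonds, and the chain carries no formal charges as drawn. C6 and C9 are stereocentres in the product, each with one hydrogen. The methyl groups stay on N3 and N7, and the trifluoroacetyl group stays on N5. All of these changes belong to one step, and its transition state has the endo shape.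

Energies are electronic, at B3LYP-D3(BJ)/def2-SVP; the barrier is counted from the complex of the two partners; each number in a solvent rests on single points at the gas-phase geometries and is set against the gas phase; 0.5 kcal/mol or less counts as about the same. For this transition state the calculation finds a barrier of 13.7 kcal/mol in the gas phase. Acetonitrile lowers the barrier by 0.4 kcal/mol in the conductor-like model and lowers it by 1.0 kcal/mol in SMD: the first counts as about the same as in the gas phase. Toluene lowers the barrier by 0.2 kcal/mol in the conductor-like model and lowers it by 0.7 kcal/mol in SMD: the first counts as about the same as in the gas phase. Between the two solvents in the conductor-like model the barrier differs by 0.2 kcal/mol, which counts as about the same. Charges are IAO charges. The labelled atoms are N3, N7 and N5 of the nitrogen chain and C9 and C6 of the ring double bond; at them N3-C9 and N5-C6 form, N3-N7 drops to a single bond and C9-C6 drops to a single bond. The labelled atoms bear 0.17 e less charge, whatever its sign, at the transition state than at the reactant end of the path. In every 100 steps computed alike whose labelled atoms bear over 0.10 e less charge, signs aside, at the transition state, acetonitrile in the conductor-like model lowers the barrier in 31, raises it in 34 and leaves it about the same in 35: this step belongs to the 35 with about the same barrier; in SMD acetonitrile lowers this step's barrier.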